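Start with what the drawings show, and trust nothing else yet. The reactant `C/[N:5]=[N+:1](\C)[N-:7]C` is a chain of three nitrogens: N5 carries a methyl group, the central, formally positive N1 carries another, and the formally negative N7 carries a third. In `C/[N:5]=[N+:1](\C)[N-:7]C(=O)C(F)(F)F` the group on N7 is a trifluoroacetyl group, and nothing else differs. The partner is propyne, `[CH:4]#[C:3]C`, whose C3 bears a methyl group and whose C4 bears a hydrogen. The two bonds that form are N5-C4 and N7-C3, and they close a five-membered ring. The changed group therefore sits directly on an atom that gains a bond.

What might such a change do to the barrier? The forecaster reasoned that the lone pair on N7 in the methyl member would stay within the three-nitrogen unit and donate effectively into the alkyne. It reasoned that the trifluoroacetyl group would drain that lone pair into the carbonyl, and it argued that forming N7-C3 would then mean partly breaking this conjugation. It judged that propyne would be too modest a donor to make up for this loss. The forecaster concluded that the methyl member would have the lower barrier. It guessed a figure for the gap between the two.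

Barriers are counted from the separated molecules; unless something else is named they are given in electronic energy, in the gas phase, at ωB97M-V/def2-TZVP//B3LYP-D3(BJ)/def2-SVP. The blind forecast that the methyl member would have the lower barrier does not hold: the barrier in electronic energy above the separated molecules at ωB97M-V/def2-TZVP//B3LYP-D3(BJ)/def2-SVP in the gas phase for the trifluoroacetyl member, 12.7 kcal/mol, is lower than that for the methyl member, 20.4 kcal/mol. On the size of the gap: the blind forecast of 3.0 kcal/mol for the gap by which the methyl member would lie below the other, both barriers taken in electronic energy above the separated molecules at ωB97M-V/def2-TZVP//B3LYP-D3(BJ)/def2-SVP in the gas phase, came out 10.7 kcal/mol too large. How far apart, then, do the two members stand? The barrier in electronic energy above the separated molecules at ωB97M-V/def2-TZVP//B3LYP-D3(BJ)/def2-SVP in the gas phase of the methyl member lies 7.7 kcal/mol above that of the trifluoroacetyl member.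

Now the transition states, where each bond has to be examined on its own. By bond order is meant the Wiberg bond order in the IAO basis, at B3LYP-D3(BJ)/def2-SVP. The trifluoroacetyl group stands on N7. The next bond to ask about is N7-C3. How far has it come in each member? The share of its change in bond order that N7-C3 has made at the transition state of the methyl member, 32%, is larger than that at the transition state of the trifluoroacetyl member, 26%. What of the other forming bond, N5-C4, and of the mean of the two? The two members are about the same in the mean share of their change in bond order that the two forming bonds have made and the share of its change in bond order that N5-C4 has made, all at the transition state. Within the methyl member, the two can be compared directly: N5-C4 and N7-C3 are about equally far along at the transition state of the methyl member. How evenly do the bonds change in each member? The synchronicity at the transition state of the methyl member, 0.95, is larger than that at the transition state of the trifluoroacetyl member, 0.85. Where on the path do these saddle points stand? The transition state is early in both members.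

A sceptic also wants to know where the step ends. The reaction energy in electronic energy between the separate, relaxed molecules of the two sides at ωB97M-V/def2-TZVP//B3LYP-D3(BJ)/def2-SVP in the gas phase for the methyl member, -52.5 kcal/mol, is higher than that for the trifluoroacetyl member, -61.5 kcal/mol. One question remains: what does the method behind the geometries give for the same pair? The barrier in electronic energy above the separated molecules at B3LYP-D3(BJ)/def2-SVP in the gas phase for the trifluoroacetyl member, 6.0 kcal/mol, is lower than that for the methyl member, 16.1 kcal/mol.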